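`CC[C:8]#[N+:5][N-:7]C.C[C:1]#[CH:2]>>CC[c:8]1[n:5][n:7](C)[cH:2][c:1]1C`

`C[N-:7][N+:5]#[C:8]C(F)(F)F.C[C:1]#[CH:2]>>C[n:7]1[n:5][c:8](C(F)(F)F)[c:1](C)[cH:2]1`

As drawn, from left to right, either reaction is a 1,3-dipolar cycloaddition of a nitrile imine to an alkyne.

Same in both the ethyl member and the trifluoromethyl member: the alkyne partner, propyne, with a methyl group on C1 and a hydrogen on the terminal carbon C2, and the chain C8, N5, N7 of the nitrile imine. C8 is triply bonded to N5, N5 carries the formal plus charge, and N7 carries the formal minus charge and a methyl group. Two bonds form in each reaction: C8-C1 and N7-C2. The ends of the chain take the ends of the alkyne, and a ring closes. No drawn bond breaks. C8-N5 is a triple bond on the left and a ring bond on the right, and the same goes for C1-C2.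

One group differs, the one on C8: an ethyl group in the ethyl member, a trifluoromethyl group in the trifluoromethyl member. It sits directly on a reacting atom. C8 is one end of the new C8-C1 bond. Each product is a pyrazole, a five-membered ring running N7, N5, C8, C1, C2, with methyl groups on N7 and C1, a hydrogen on C2, and the varied group on C8.

Both members' barriers are counted from the separated molecules; the numbers compared are electronic energies at B3LYP-D3(BJ)/def2-SVP; which barrier is the lower is said only for gaps over 1.0 kcal/mol; one set of geometries, from the gas phase, serves both media.

The barriers in the gas phase are 6.2 kcal/mol for the ethyl member and 5.0 kcal/mol for the trifluoromethyl member: the trifluoromethyl member has the lower barrier, by 1.2 kcal/mol.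

The ethyl member's barrier stands at 7.8 kcal/mol and the trifluoromethyl member's at 7.4 kcal/mol in a conductor-like polarizable continuum model of acetonitrile: 0.4 kcal/mol apart, and so too close to call.

The change from the gas phase to the conductor-like model of acetonitrile moves the ethyl member's barrier by +1.6 kcal/mol and the trifluoromethyl member's by +2.4 kcal/mol; taken as the trifluoromethyl member's barrier less the ethyl member's, the gap is -1.2 kcal/mol in the gas phase and -0.4 kcal/mol in the conductor-like model of acetonitrile, a move of 0.8 kcal/mol.

Over 83 counted pairs, made of 97 reactions of this class, a gap moves by 0.3 kcal/mol in the median where a barrier moves by 2.0 kcal/mol (sizes alone), and by 0.8 kcal/mol or less in eight pairs of ten; of the 36 pairs with a called gap in the gas phase the order is the same in the conductor-like model of acetonitrile for 30, the other way round for none and too close to call for 6; this pair is one of those counted.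

For a further pair of this class, the gap in the gas phase stands for the gap in the conductor-like model of acetonitrile, give or take 0.8 kcal/mol in eight cases of ten; against a gap's 0.3 kcal/mol, a barrier's own median move is 2.0 kcal/mol: twice as much or more; what is counted is what the change of medium does to a pair's gap, not the error of the continuum model.

For this pair the gap's move is 0.8 kcal/mol: within the 0.8 kcal/mol that covers eight cases of ten; the trifluoromethyl member has the lower barrier in the gas phase; in the conductor-like model of acetonitrile the two are too close to call.

How often such an estimate holds was counted on some computed cases of the class; for further cases it may hold less often.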